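Question: which bonds change in the step `COC(=O)c1ccc(/[N:8]=[C:3](\C)[O:6][C:4](C)=O)cc1>>COC(=O)c1ccc([N:8]([C:3](C)=[O:6])[C:4](C)=O)cc1`, and how high is its barrier?

N8-C4 forms and O6-C4 breaks: those are the bonds that have to be made and broken. In the reactant as drawn, N8 carries the aryl ring and is doubly bonded to C3. C3 also carries a methyl group and is singly bonded to O6, and O6 is singly bonded to C4, the carbon of an acetyl group. The chain therefore runs N8, C3, O6, C4. In the product as drawn, N8 has three single bonds: to the aryl ring, to C3 and to C4. O6 is now a carbonyl oxygen on C3, and C3 and C4 are the carbons of two acetyl groups on N8. So the acetyl group on O6 passes to N8. O6 without C4 has only C3 as a partner, so C3-O6 rises to a double bond. N8 with C4 as a new partner has three single bonds, so C3-N8 drops to a single bond. One bond forms, one breaks and two others change their order. No atom enters or leaves, no hydrogen moves, and reactant and product are isomers. The methyl ester group stands para to N8 on the six-membered aryl ring on both sides, and none of its bonds changes. What remains is the height of the saddle point that carries C4 from O6 to N8.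

No structure was relaxed in a solvent: each number there rests on single points at the gas-phase geometries and is set against the gas phase; energies are electronic, at B3LYP-D3(BJ)/def2-SVP, the barrier counted from the minimum at the reactant end of the path; 0.5 kcal/mol or less counts as about the same. The calculation finds a barrier of 16.7 kcal/mol in the gas phase. The conductor-like model lowers the barrier by 0.6 kcal/mol in acetonitrile and lowers it by 0.4 kcal/mol in toluene: the second counts as about the same as in the gas phase. SMD lowers the barrier by 1.1 kcal/mol in acetonitrile and lowers it by 1.1 kcal/mol in toluene. The two continuum models part most for toluene: SMD gives a barrier 0.7 kcal/mol lower than the conductor-like model. Charges are IAO charges. The labelled atoms are N8, the nitrogen on the aryl ring; C3, the carbon bearing the methyl group; O6, the oxygen on C3; and C4, the acetyl carbon; at them N8-C4 forms, O6-C4 breaks, C3-O6 rises to a double bond and C3-N8 drops to a single bond. Signs aside, the labelled atoms bear about as much charge at the transition state as at the reactant end of the path. In every 100 steps computed alike whose labelled atoms bear about as much charge, signs aside, at the transition state, acetonitrile in the conductor-like model lowers the barrier in 46, raises it in 18 and leaves it about the same in 36: this step belongs to the 46 with the lower barrier; in SMD acetonitrile lowers this step's barrier.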